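`c1coc([C:8](=[O:6])[SiH3:4])n1>>c1coc([C:8][O:6][SiH3:4])n1`

`O=[N+]([O-])c1ccc([C:8](=[O:6])[SiH3:4])cc1>>O=[N+]([O-])c1ccc([C:8][O:6][SiH3:4])cc1`

The two reactions shown share their class: either one, taken from left to right as drawn, is a 1,2-shift of silicon from carbon to oxygen in an acylsilane.

The single change between the two structures is the group on C8: a five-membered oxazol-2-yl ring in the oxazol-2-yl member, a six-membered 4-nitrophenyl ring in the 4-nitrophenyl member. On the left-hand side of each reaction stands an acylsilane, with C8 double-bonded to O6 and carrying the silyl group through Si4 as well as the ring. On the right-hand side stands an isomer of it, with the silyl group on O6 and C8 carrying two bonds, one to O6 and one to the ring. In both members, Si4-O6 forms, Si4-C8 breaks and C8-O6 drops to a single bond. The changed group is bonded directly to C8 on both sides of each reaction, and C8 is an atom whose bonds change. In the oxazol-2-yl member, the ring is joined to C8 through its carbon between the ring oxygen and the ring nitrogen. In the 4-nitrophenyl member, the ring is joined to C8 through the carbon opposite the one that bears the nitro group, which puts the nitro group further off, across the ring.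

Two reaction energies within 1.0 kcal/mol of each other are too close to call; otherwise the more negative one is named as the lower; at neither level is a structure relaxed again: reactants and products stand as optimised at B3LYP-D3(BJ)/def2-SVP; only the level changes; the reaction energies stay electronic and in the gas phase; for both members the reaction energy is taken between the reactant and the product, each at its lowest located minimum, right-hand side less left-hand side.

For the reaction energy at M06-2X/def2-TZVP the calculation returns 27.8 kcal/mol for the oxazol-2-yl member and 25.5 kcal/mol for the 4-nitrophenyl member; the two differ by 2.3 kcal/mol, with the 4-nitrophenyl member the lower.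

At ωB97M-V/def2-TZVP, 28.7 kcal/mol is computed as the reaction energy of the oxazol-2-yl member, 26.3 kcal/mol as that of the 4-nitrophenyl member; the two differ by 2.4 kcal/mol, with the 4-nitrophenyl member the lower.

The difference, the 4-nitrophenyl member's reaction energy less the oxazol-2-yl member's, is what a formal exchange would cost or give: the 4-nitrophenyl member's reaction forwards together with the oxazol-2-yl member's backwards.

Putting ωB97M-V/def2-TZVP in place of M06-2X/def2-TZVP shifts the oxazol-2-yl member's reaction energy by +0.9 kcal/mol and the 4-nitrophenyl member's by +0.8 kcal/mol: the difference goes from -2.3 kcal/mol to -2.4 kcal/mol, a change of 0.1 kcal/mol.

Within the class (98 counted pairs from 80 reactions), a pair's difference changes by a median of 0.1 kcal/mol, against 0.6 kcal/mol for a reaction energy alone, both as sizes; in eight pairs out of ten the change is 0.2 kcal/mol or less; of 47 pairs with a lower member at M06-2X/def2-TZVP, that member is still the lower at ωB97M-V/def2-TZVP in 45, the other one in none, and the call is too close in 2; this pair was itself counted for the class.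

In the case of one more pair from this class, the difference at ωB97M-V/def2-TZVP can be put equal to the one at M06-2X/def2-TZVP, a rule that is off by 0.2 kcal/mol or less eight times out of ten; the ranking is kept in 45 of 47 ranked pairs; for a single reaction energy the median shift is 0.6 kcal/mol: at least twice a difference's 0.1 kcal/mol; the counts compare one setting with the other and give no verdict on either level.

This pair's own difference changes by 0.1 kcal/mol between the two settings, within the rule's 0.2 kcal/mol; and the 4-nitrophenyl member keeps the lower reaction energy from M06-2X/def2-TZVP to ωB97M-V/def2-TZVP.

How often such an estimate holds was counted on some computed cases of the class; for further cases it may hold less often.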